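`COC[C:1]#[C:7][C:8]1([O:3][S:4]C)CCCC1`

A: Start with the groups. C8 is a ring carbon of a cyclopentane and carries O3, and O3 carries S4, which bears a methyl group. C8 is also bonded to the alkyne carbon C7, and the far alkyne carbon C1 carries a methoxymethyl group.

B: Draw the step.

A: Here it is: `COC[C:1]#[C:7][C:8]1([O:3][S:4]C)CCCC1>>COC[C:1](=[C:7]=[C:8]1CCCC1)[S@@:4](C)=[O:3]`

A: As drawn, from left to right, this step is a [2,3]-sigmatropic rearrangement of a propargylic sulfenate to an allenyl sulfoxide.

B: Which bonds change?

A: C1-S4 forms and C8-O3 breaks. C1-C7 drops to a double bond, C7-C8 rises to a double bond, and O3-S4 rises to a double bond. At the transition state the reacting atoms form a ring of five atoms.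

B: What would someone with only the structures say about the climb?

A: The forecaster reasoned that the carbon-oxygen bond at the fully substituted C8 should be weak. It expected soft sulfur to reach C1 readily through the compact ring.

B: And the overall energy change?

A: The forecaster argued that a weak sulfur-oxygen single bond would give way to a strong sulfinyl bond. It expected that gain to outweigh the cost of trading an alkyne for an allene and losing the carbon-oxygen bond. The step should then run downhill.

B: Fix the convention before we go to numbers.

A: The setting, unless another is named: electronic energy, ωB97M-V/def2-TZVP//B3LYP-D3(BJ)/def2-SVP, the gas phase, with a barrier measured from the reactant at its lowest located minimum.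

B: How high is the saddle point?

A: The calculation gives a 20.7 kcal/mol barrier at ωB97M-V/def2-TZVP//B3LYP-D3(BJ)/def2-SVP in the gas phase, in electronic energy, above the reactant at its lowest located minimum.

B: And the forecast on that climb?

A: The blind forecast of 17.0 kcal/mol for the barrier in electronic energy above the reactant at its lowest located minimum at ωB97M-V/def2-TZVP//B3LYP-D3(BJ)/def2-SVP in the gas phase turned out 3.7 kcal/mol too low.

B: Take the other kinds of energy in turn. Zero-point energy?

A: That count yields a 19.5 kcal/mol barrier at ωB97M-V/def2-TZVP//B3LYP-D3(BJ)/def2-SVP in the gas phase, in electronic energy with zero-point energy, above the reactant at its lowest located minimum.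

B: Enthalpy?

A: Here we have a 19.1 kcal/mol barrier at ωB97M-V/def2-TZVP//B3LYP-D3(BJ)/def2-SVP in the gas phase, in enthalpy, above the reactant at its lowest located minimum.

B: Free energy?

A: The harmonic treatment comes to a 20.8 kcal/mol barrier at ωB97M-V/def2-TZVP//B3LYP-D3(BJ)/def2-SVP in the gas phase, in free energy (harmonic, 1 atm), above the reactant at its lowest located minimum.

B: What does the treatment of low modes after Grimme do?

A: Each vibration's entropy lies between that of a harmonic oscillator and that of a free rotor, the softer the vibration the closer to the rotor, while zero-point energy and enthalpy stay harmonic. This treatment arrives at a 20.1 kcal/mol barrier at ωB97M-V/def2-TZVP//B3LYP-D3(BJ)/def2-SVP in the gas phase, in free energy (low modes after Grimme, 1 atm), above the reactant at its lowest located minimum.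

B: And the other standard state?

A: The harmonic route shows a 20.8 kcal/mol barrier at ωB97M-V/def2-TZVP//B3LYP-D3(BJ)/def2-SVP in the gas phase, in free energy (harmonic, 1 M), above the reactant at its lowest located minimum. The low-mode route shows a 20.1 kcal/mol barrier at ωB97M-V/def2-TZVP//B3LYP-D3(BJ)/def2-SVP in the gas phase, in free energy (low modes after Grimme, 1 M), above the reactant at its lowest located minimum.

B: Is there a second starting point for the count?

A: There is, and it carries a 20.7 kcal/mol barrier at ωB97M-V/def2-TZVP//B3LYP-D3(BJ)/def2-SVP in the gas phase, in electronic energy, above the minimum at the reactant end of the path.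

B: Where does the step lead?

A: The calculation has a reaction energy of -2.3 kcal/mol at ωB97M-V/def2-TZVP//B3LYP-D3(BJ)/def2-SVP in the gas phase, in electronic energy, between the reactant and the product, each at its lowest located minimum. The path has a reaction energy of -2.3 kcal/mol at ωB97M-V/def2-TZVP//B3LYP-D3(BJ)/def2-SVP in the gas phase, in electronic energy, between the minima at the two ends of the path. The geometry method has a reaction energy of 5.3 kcal/mol at B3LYP-D3(BJ)/def2-SVP in the gas phase, in electronic energy, between the minima at the two ends of the path.

B: And the forecast on that?

A: The blind forecast of -19.0 kcal/mol for the reaction energy in electronic energy between the reactant and the product, each at its lowest located minimum at ωB97M-V/def2-TZVP//B3LYP-D3(BJ)/def2-SVP in the gas phase turned out 16.7 kcal/mol too low.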